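The forecaster thought first of a sigmatropic shift of an allyl vinyl ether. The structures show it: in `c1ccc(/[CH:5]=[CH:6]\[O:1][CH2:3][CH:8]=[CH2:4])nc1` the chain runs from C5 through C6, O1, C3 and C8 to C4, and in `c1ccc([C@H:5]([CH2:4][CH:8]=[CH2:3])[CH:6]=[O:1])nc1` the ends C5 and C4 are joined while O1 and C3 are parted. The bond C5-C4 forms and O1-C3 breaks. C6-O1 rises to a double bond, as does C3-C8. C5-C6 drops to a single bond, and C8-C4 does likewise. The reacting atoms make a ring of six in a chair.

How high would the barrier be? The forecaster reasoned that the pyridyl ring on C5 could spread out some radical or allylic character there, and it expected this to bring the barrier slightly below that of the unsubstituted parent. It thought that two things would partly cancel the gain. One was the conjugation of the ring with the enol ether double bond, which should stabilise the reactant. The other was the cis geometry of the vinyl ether, which the forecaster pictured as pushing the ring toward a pseudo-axial place in the chair. The forecaster argued further that the pyridine ring would slightly discourage positive character at the vinyl end.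

How long would the two partial bonds be? The forecaster reasoned that an aryl group on the bond-forming carbon should open up the transition state, so that the breaking bond would be clearly stretched and the forming bond would still be long.

Where on the path would the transition state lie? The forecaster judged that breaking would be further along than forming, with the carbonyl group expected to be only partly developed, and it concluded that the transition state would be central.

Now the geometry. The optimised saddle point has a C5-C4 distance of 2.45 Å at the transition state, against a C5-C4 distance of 1.56 Å at the product end of the path. The blind forecast of 2.35 Å for C5-C4 at the transition state came out 0.10 Å too short, which counts as a hit.

The ether bond starts with an O1-C3 distance of 1.43 Å at the reactant end of the path, and the calculation finds an O1-C3 distance of 1.99 Å at the transition state. On this second length, the forecast of 1.90 Å for O1-C3 came out 0.09 Å too short, which counts as a hit.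

How far have the bonds come? A word on the scheme: the charges are IAO charges and the bond orders are of Wiberg's kind, in the IAO basis, at B3LYP-D3(BJ)/def2-SVP. By that count, O1-C3 stands at 58% of its change in bond order at the transition state, and C5-C4 stands at 26% of its change in bond order. Across both, on average the two forming and breaking bonds stand at 42% of their change in bond order. As to its place on the path, the blind forecast that the transition state would be central holds: the transition state is central.

There remains the energy. By convention, what follows is electronic energy at PBE0-D3(BJ)/def2-TZVP on geometries from B3LYP-D3(BJ)/def2-SVP in the gas phase wherever nothing else is named, with each barrier counted from the reactant at its lowest located minimum. The climb to the chair saddle point comes out as a barrier of 27.2 kcal/mol in electronic energy above the reactant at its lowest located minimum at PBE0-D3(BJ)/def2-TZVP//B3LYP-D3(BJ)/def2-SVP in the gas phase. The blind forecast of 27.0 kcal/mol for the barrier in electronic energy above the reactant at its lowest located minimum at PBE0-D3(BJ)/def2-TZVP//B3LYP-D3(BJ)/def2-SVP in the gas phase came out 0.2 kcal/mol too low, which counts as a hit.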